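Which bonds form or break? `N[c:13]1[n:7][cH:15][o:3][cH:12]1>>N[C:13]([N+:7]#[CH:15])=[CH:12][O-:3]` is where the count begins, and it is the first reaction. No new bond appears anywhere in it. A single bond, O3-C15, breaks.

The starting molecule is a five-membered ring. Going round, the ring atoms are O3, C15, N7, C13 and C12, and C12 is joined to O3 again. An amino group stands on C13, while C15 and C12 carry one hydrogen each. Count the bonds to hydrogen: two in the amino group, one on C15 and one on C12, four in all. Once O3-C15 breaks, the ring is gone and a chain remains, running C15, N7, C13, C12, O3. The product is drawn with a triple bond between N7 and C15 and a formal positive charge on N7. It also shows a double bond between C13 and C12, and a formal negative charge on O3, which is now bonded to C12 alone. Check the hydrogens again: C15 keeps its own, C12 keeps its own, and the amino group keeps both. Every hydrogen stays where it was.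

`C[C:14](/N=C\[CH:11]([C:5]#N)[NH2:4])=[O:9]>>[H]/[N:4]=[CH:11]/C=N\[C:14](C)([OH:9])[C:5]#N` is the second reaction, and its list has four entries. C14-C5 forms and O9-H4 forms; C11-C5 breaks and N4-H4 breaks. The starting molecule is an open chain. At one end stands an acetyl group, a methyl group on C14 with C14 doubly bonded to O9. C14 is bonded to an imine nitrogen. That nitrogen is doubly bonded to a carbon with one hydrogen, and this carbon is bonded to C11. C11 carries three other things: a hydrogen, the cyano group whose carbon is C5, and the amino group N4, one of whose hydrogens is H4. Count the bonds to hydrogen here too: three in the methyl group, one on the imine carbon, one on C11 and two on N4, seven in all.

What moves? The cyano group leaves C11 and arrives at C14, and H4 leaves N4 and arrives at O9. C11-N4 rises to a double bond, and C14-O9 drops to a single bond. At the end C14 bears four single bonds: to the methyl group, to the hydroxyl group made of O9 and the former H4, to the cyano carbon C5 and to the chain nitrogen. C11 and N4 are now an imine with one hydrogen left on N4, next to the imine that was there from the start. At the saddle point the reacting atoms C14, C5, C11, N4, H4 and O9 form a ring of six atoms.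

Where are the two alike, going by the drawings? Both starting molecules bear an amino group and one oxygen atom, and both products hold the same atoms that went in. They part in much else. One opens a ring and ends with two formal charges, while the other begins and ends as an uncharged chain. One has a single entry on its list of bonds, and the other has four, among them the shift of a whole cyano group. Sorting the listed bonds by their end atoms, one or more of the bonds that form or break in the second reaction end at a hydrogen atom, in the first reaction none does; both start from one molecule and end as one.

The level is ωB97M-V/def2-TZVP on geometries from B3LYP-D3(BJ)/def2-SVP in the gas phase throughout; each barrier is counted from the minimum at the reactant end of the path. A frequency calculation at B3LYP-D3(BJ)/def2-SVP gives the zero-point and thermal terms; the temperature is 298.15 K. From electronic energy to free energy, the first reaction's barrier in kcal/mol reads 57.9 (electronic energy), 54.3 (zero-point energy added), 54.8 (enthalpy), 53.5 (free energy, harmonic, 1 atm), 53.7 (free energy, low modes after Grimme, 1 M). The second reaction's barrier in kcal/mol: electronic energy 55.2; with zero-point energy 52.6; enthalpy 51.9; free energy (harmonic, 1 atm) 54.0; free energy (low modes after Grimme, 1 M) 53.6. Moving the standard state from 1 atm to 1 M leaves both free-energy barriers as they are: in each reaction one species goes in and one saddle point comes out. The low modes' treatment after Grimme moves the first reaction's barrier by about +0.1 and the second's by about -0.4 kcal/mol in the last step, apart from the standard state.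

For the ring opening and the double shift of cyano group and hydrogen, adding zero-point energy moves the first reaction's barrier by -3.6 and the second reaction's by -2.6 kcal/mol: the first reaction's step is the lower by 1.0 kcal/mol. Beside the hydrogen counts taken off the drawings, the first reaction has four modes above 2,500 cm-1 in the reactant and four at the saddle point; the second has seven and six; in both the first count equals the number of bonds to hydrogen atoms. With H4 passing from N4-H4, which breaks, to O9-H4, which forms, the modes above 2,500 cm-1 move the first reaction's barrier by -0.7 and the second's by -4.8 kcal/mol: the second reaction's part is the lower by 4.1 kcal/mol; all other modes together move the first's by -2.9 and the second's by +2.2 kcal/mol. Held beside other pairs sorted by the same hydrogen test, the zero-point step is not the lower where a hydrogen is among the atoms whose bonds form or break: against the run of pairs of this kind, of which 79 in 100 show it. Take the ring opening in its own family: the first reaction's zero-point step, -3.6 kcal/mol, lies below the first tenth of the 5,257 reactions from one molecule with no hydrogen among the atoms whose bonds form or break: median -1.9, first and last tenth -3.3 and -0.8 kcal/mol. Where H4 travels from N4 to O9, the second reaction's zero-point step, -2.6 kcal/mol, lies between the first and the last tenth of the 320 reactions from one molecule, where a hydrogen goes from nitrogen to oxygen: median -3.6, first and last tenth -4.7 and -2.2 kcal/mol. Ring opening and cyano shift side by side: the first reaction's barrier is the higher by 2.7 kcal/mol in electronic energy; in free energy (low modes after Grimme, 1 M) no more than 1.0 kcal/mol lies between the two.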